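In `C[N:2]1[C:1](=[O:9])[C:6](=[O:7])[CH:3]=[C:10]1c1ccc(Br)cc1>>C/[N:2]=[C:10](\c1ccc(Br)cc1)[CH:3]=[C:6]=[O:7].[C-:1]#[O+:9]`, what becomes of N2-C1 and C1-C6, the two bonds that break, and of the other bonds around the ring?

The step drawn here, read from left to right, is a loss of carbon monoxide from a pyrrole-2,3-dione to an imidoylketene.

Let us start with the reactant and go through it slowly. It is a five-membered ring of N2, C1, C6, C3 and C10. N2 is the ring nitrogen and carries a methyl group. C1 and C6 are neighbouring ring carbons, and each carries a carbonyl oxygen: O9 on C1, O7 on C6. C3 carries one hydrogen and is joined by a double bond to C10. C10 carries a bromophenyl group, with the bromine para to the ring bond, and it closes the ring back to N2.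

Now to the bonds. The drawing shows no new link between atoms that were apart in the reactant. C1 is held in the ring by two bonds, N2-C1 and C1-C6, and both break. C1 and O9 leave the ring as carbon monoxide, and C1-O9, a double bond in the reactant, is a triple bond in that small molecule. The atoms N2, C10, C3 and C6 remain as an open chain. In it N2-C10 rises to a double bond, with the methyl group still on N2. C3-C10 drops to a single bond, with the bromophenyl group still on C10. C6-C3 rises to a double bond, and C6 now bears two double bonds, to C3 and to O7. C6-O7 is drawn as a double bond on both sides of the arrow.

The geometries come from B3LYP-D3(BJ)/def2-SVP; the barriers, electronic energies in the gas phase, count from the reactant at its lowest located minimum. From B3LYP/def2-SVP to B3LYP-D3(BJ)/def2-SVP this step's barrier goes from 45.4 kcal/mol to 45.2 kcal/mol: by -0.2 kcal/mol. The 125 steps of its class computed alike show -0.6 kcal/mol in the median for that change, eight of ten between -1.1 kcal/mol and -0.2 kcal/mol: this step lies at the upper edge of that span. What to allow for on a next step of this class computed alike: 0.5 kcal/mol around the barrier at B3LYP/def2-SVP with the class's median added, as in eight of ten or more of these steps. For this step too the sum came within the allowance: 44.8 kcal/mol, 0.4 kcal/mol from its barrier at B3LYP-D3(BJ)/def2-SVP; taken as it is, the barrier at B3LYP/def2-SVP misses that at B3LYP-D3(BJ)/def2-SVP by 0.2 kcal/mol; this step is one of the 125 steps counted.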